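The bonds to make and to break are read off the reaction as drawn: `CO/[CH:3]=[CH:6]/COC/[CH:4]=[C:1](\C(F)(F)F)[CH:2]=[CH2:5]>>CO[C@H:3]1[CH2:5][CH:2]=[C:1](C(F)(F)F)[C@H:4]2COC[C@@H:6]21`. As drawn, from left to right, this step is an intramolecular Diels-Alder reaction. Two bonds form: C5-C3 and C4-C6. C3-C6 drops to a single bond, and so do C1-C4 and C5-C2, while C2-C1 rises to a double bond. The reactant is one open chain with an ether oxygen in its middle. A methylene group stands on each side of that oxygen: one is bonded to C6, the other to C4. On one side, C6 is double-bonded to C3, and C3 carries a methoxy group and one hydrogen. On the other side, C4 is double-bonded to C1, C1 is singly bonded to C2, and C2 is double-bonded to C5, a methylene end. These four carbons, C4, C1, C2 and C5, make up the diene. C1 bears the trifluoromethyl group, C2 bears one hydrogen, and C4 and C6 each bear one hydrogen beside their methylene link to the oxygen. The product has two rings. The six-membered carbon ring runs C3, C5, C2, C1, C4, C6 and back to C3. The five-membered ring runs C4, methylene, oxygen, methylene, C6. The new bond C4-C6 is the edge that both rings share. In the product, C3, C4 and C6 are stereocentres, and C5 is a ring methylene next to the methoxy-bearing C3. Electronic energies in the gas phase are used throughout; a reaction energy is the difference between the reactant and the product, each at its lowest located minimum; both levels are run on one set of geometries, from B3LYP-D3(BJ)/def2-SVP. For this step the calculation gives a reaction energy of -34.4 kcal/mol at B3LYP-D3(BJ)/def2-SVP and of -30.3 kcal/mol at B3LYP-D3(BJ)/def2-TZVP; that is a shift of +4.1 kcal/mol. Within the class, over 360 counted steps, the same change of level shifts the reaction energy by +6.1 kcal/mol in the median, by +5.0 kcal/mol to +7.9 kcal/mol in eight of ten; this step is among those counted and lies under that span. With a further step of this class in hand, its reaction energy at B3LYP-D3(BJ)/def2-SVP plus 6.1 kcal/mol stands for the one at B3LYP-D3(BJ)/def2-TZVP, give or take 1.8 kcal/mol, that span's farthest reach from its median; what the margin covers is the shift's spread among the counted steps, not the error of either level. This step by the rule: -34.4 kcal/mol plus 6.1 kcal/mol comes to -28.3 kcal/mol, against -30.3 kcal/mol at B3LYP-D3(BJ)/def2-TZVP; the two values lie 2.0 kcal/mol apart, outside the margin. On the same geometries the more reliable ωB97M-V/def2-TZVP gives this step a reaction energy of -39.1 kcal/mol.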